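Take nothing on trust, not even the drawing. Begin at the reactant end of the path, where no bond has started to change, and read what the structures themselves allow.

The reaction as drawn is `CCOc1cccc[n:6]1.C=C[CH2:1][Br:2]>>C=C[CH2:1][n+:6]1ccccc1OCC.[Br-:2]`.

On the left stand two neutral partners. In `CCOc1cccc[n:6]1`, N6 belongs to a six-membered ring of five carbons and one nitrogen, and the ring carbon next to N6 bears the ethoxy group. In `C=C[CH2:1][Br:2]`, C1 is a methylene carbon joined to Br2 and to a vinyl group. On the right, N6 carries a formal positive charge and is bonded to C1, while Br2 stands alone as bromide. The ethoxy group and the vinyl group appear on the right as they appear on the left. Two bonds change, then: N6-C1 forms and C1-Br2 breaks.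

As drawn, from left to right, this step is a Menshutkin-type alkylation of an azine at nitrogen by an alkyl halide.

A sceptic wants the terms settled ahead of any figure. Here they are: energies are given in electronic energy at B3LYP-D3(BJ)/ma-def2-SVP (with p functions on hydrogen) in a conductor-like polarizable continuum model of acetonitrile, unless something else is named, and a barrier is counted from the complex of the two partners; the geometries were optimised in that medium too. As for the other measure used below, the bond orders are of Wiberg's kind, in the IAO basis.

How far is N6 from C1, and what is the state of C1-Br2? At 2% of the stretch of the path in which the bonds change the electronic energy at B3LYP-D3(BJ)/ma-def2-SVP (with p functions on hydrogen) in a conductor-like polarizable continuum model of acetonitrile is 5.6 kcal/mol above the complex of the two partners, with N6-C1 at 2.72 Å (bond order 0.03), C1-Br2 at 2.11 Å (0.84).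

Keep both N6 and Br2 in view, the two atoms contending for C1.

Where does the transition state lie? The transition state lies at 43% of the stretch of the path in which the bonds change. Judged by how far the bond changes have come, the transition state is early.

How high is it? The calculation gives a 12.3 kcal/mol barrier in electronic energy above the complex of the two partners at B3LYP-D3(BJ)/ma-def2-SVP (with p functions on hydrogen) in a conductor-like polarizable continuum model of acetonitrile. Beside that figure stands an 18.6 kcal/mol barrier in electronic energy above the complex of the two partners at ωB97M-V/def2-TZVP//B3LYP-D3(BJ)/ma-def2-SVP (with p functions on hydrogen) in a conductor-like polarizable continuum model of acetonitrile.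

A claim about position needs checking against the atoms themselves. What do N6-C1 and C1-Br2 look like at that saddle point? At 43% of the stretch of the path in which the bonds change the electronic energy at B3LYP-D3(BJ)/ma-def2-SVP (with p functions on hydrogen) in a conductor-like polarizable continuum model of acetonitrile is 12.3 kcal/mol above the complex of the two partners, with N6-C1 at 2.29 Å (bond order 0.24), C1-Br2 at 2.55 Å (0.43). The point at 43% of that stretch is not the path's end: its energy stands 33.3 kcal/mol above the minimum at the product end of the path. The step as a whole comes with a reaction energy in electronic energy between the minima at the two ends of the path at B3LYP-D3(BJ)/ma-def2-SVP (with p functions on hydrogen) in a conductor-like polarizable continuum model of acetonitrile that comes to -21.0 kcal/mol.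

Do the two bonds change together, or one after the other? Along the path N6-C1 lags behind C1-Br2.

Can that order be pinned to places on the path? At what point does each bond reach the midpoint of its change? C1-Br2 reaches half of its change at 40% of the stretch of the path in which the bonds change, and N6-C1 reaches half of its change at 63% of that stretch.

And which of the two has come further at the transition state itself? C1-Br2 is further along than N6-C1 at the transition state.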